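What has to happen to the bonds in `C[Se@:4](=[O:2])[CH2:6][CH2:5]c1ccccn1>>C[Se:4][OH:2].c1ccc([CH:5]=[CH2:6])nc1`?

H5-O2 has to be made, and H5-C5 and C6-Se4 have to be broken. The step drawn here, read from left to right, is a selenoxide syn elimination. The left side is one molecule, `C[Se@:4](=[O:2])[CH2:6][CH2:5]c1ccccn1`. In it, Se4 carries a methyl group, the doubly bonded O2 and the methylene carbon C6, and it is drawn as a stereocentre. C6 links Se4 to C5, which places C5 one carbon away from the selenium. C5 bears H5, the hydrogen that is to be transferred, and a pyridine ring. That ring is a six-membered ring with one nitrogen, joined through the carbon next to the nitrogen.

The right side has two molecules. The first, `C[Se:4][OH:2]`, contains Se4 and O2. O2 now carries the former H5 as a hydroxyl hydrogen, Se4-O2 drops to a single bond, and Se4 no longer carries a stereocentre mark. The second, `[CH2:6]=[CH:5]c1ccccn1`, contains the two carbons that have left the selenium. C5-C6 rises to a double bond, which makes a vinyl group on the pyridine ring, with C6 as its terminal methylene and C5 as the carbon attached to the ring. Neither side of the drawing shows a formal charge.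

Throughout this class one molecule becomes two; both reaction energies are taken between the separate, relaxed molecules of the two sides, the reactant side's energy being taken off the product side's; the level is B3LYP-D3(BJ)/def2-SVP in the gas phase, for geometries and harmonic frequencies too; free energies are for ideal gases at 298.15 K, each species at 1 atm. The electronic reaction energy of this step, 1.5 kcal/mol, becomes -12.8 kcal/mol in free energy: the correction amounts to -14.3 kcal/mol. The entropy term alone comes to -12.8 kcal/mol: two molecules move and turn freely where one did, and what was vibration is now free motion; zero-point energy and thermal enthalpy make up the other -1.5 kcal/mol of the correction. Leaving the class aside and counting all 8,144 computed steps in which one molecule becomes two, none larger than 24 non-hydrogen atoms, the correction has a median of -15.1 kcal/mol, and four in five lie between -17.1 kcal/mol and -13.3 kcal/mol; where no class is known, take 15.1 kcal/mol off the electronic reaction energy and keep a margin of 2.0 kcal/mol. The margin is too narrow for some kinds of splitting, though, which take off about 18 kcal/mol. Among 106 counted steps of this class the median correction is -15.1 kcal/mol; -16.4 kcal/mol to -14.1 kcal/mol holds four in five; this step's own correction lies inside that range. To estimate the reaction energy in free energy of a further step of this class, take 15.1 kcal/mol off its electronic reaction energy and allow 1.3 kcal/mol, that range's farthest reach from its median; neither margin says how accurate a reaction energy is at this level: each measures the spread of the correction. Worked on this step, the rule by the count of molecules gives -13.6 kcal/mol; computed: -12.8 kcal/mol; 0.8 kcal/mol apart, inside the count's margin of 2.0 kcal/mol. The class's rule on this step: 1.5 kcal/mol less 15.1 kcal/mol gives -13.6 kcal/mol, 0.8 kcal/mol from the computed -12.8 kcal/mol, inside the class's margin of 1.3 kcal/mol; here the two rules come equally near.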